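In the reactant, `c1coc(S[C:3]([O:1][CH2:9][CH:6]=[CH2:4])=[S:5])n1`, C3 carries three heteroatoms: S5 by a double bond, O1 by a single bond, and a second sulfur atom by a single bond. That second sulfur joins C3 to a five-membered oxazole ring, at the ring carbon that stands between the ring's nitrogen and oxygen. O1 bears an allyl group through its methylene carbon C9, which is bonded to C6, and C6 is doubly bonded to the terminal methylene carbon C4. C9 carries two hydrogens, C6 one and C4 two, and S5 has C3 as its only partner. The product, `c1coc(S[C:3](=[O:1])[S:5][CH2:4][CH:6]=[CH2:9])n1`, is an isomer of the reactant, with one molecule on each side of the arrow. As drawn, from left to right, this step is a [3,3] rearrangement of an O-allylic thiono compound to the S-allylic thiolo compound, drawn as one step. New on the product side is the bond S5-C4, and the bond O1-C9 is gone. C3-O1 rises to a double bond, while S5-C3 drops to a single bond. Within the allyl chain, C9-C6 rises to a double bond and C6-C4 drops to a single bond. In the product, C9 is the terminal methylene carbon of the chain, and O1 is bonded to C3 alone. The energies are electronic, in the gas phase; reaction energies are differences between the reactant and the product, each at its lowest located minimum; the two levels differ in how the energy is computed, not in the structures: the geometries are those of B3LYP-D3(BJ)/def2-SVP. This step's reaction energy is -12.5 kcal/mol at B3LYP-D3(BJ)/def2-SVP and -14.8 kcal/mol at B3LYP-D3(BJ)/def2-TZVP; that is a shift of -2.3 kcal/mol. For this class (367 counted steps), the shift has a median of -2.3 kcal/mol, eight of ten from -2.7 kcal/mol to -1.8 kcal/mol; this step is among those counted and lies inside that span. As to a further step of the class, the reaction energy at B3LYP-D3(BJ)/def2-TZVP is estimated as the one at B3LYP-D3(BJ)/def2-SVP less 2.3 kcal/mol, with a margin of 0.5 kcal/mol, that span's farthest reach from its median; it is the shift's spread that the margin measures: how near either level comes to the true value is another matter. Worked on this step, -12.5 kcal/mol less 2.3 kcal/mol makes -14.8 kcal/mol: the value at B3LYP-D3(BJ)/def2-TZVP, to the tenth; the rule aside, 2.3 kcal/mol separates the value at B3LYP-D3(BJ)/def2-SVP from the value at B3LYP-D3(BJ)/def2-TZVP.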